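`c1ccc([N+:4](=[CH2:3])[O-:5])cc1.O=C[CH:2]=[CH2:9]>>O=C[C@@H:2]1[O:5][N:4](c2ccccc2)[CH2:3][CH2:9]1`

`CC(C)(C)[N+:4](=[CH2:3])[O-:5].O=C[CH:2]=[CH2:9]>>CC(C)(C)[N:4]1[CH2:3][CH2:9][C@H:2](C=O)[O:5]1`

Taken from left to right as drawn, each of the two reactions is a 1,3-dipolar cycloaddition of a nitrone to an alkene.

The single change between the two structures is the group on N4: the phenyl member carries a phenyl group there, the tert-butyl member a tert-butyl group. On the left-hand side of each reaction stand two separate molecules. One is the nitrone, with a double bond C3-N4, a formal positive charge on N4 and a formal negative charge on O5. The other is the alkene, with a double bond C9-C2 and a formyl group on C2. The right-hand side holds one molecule, built around a ring of five atoms: O5, N4, C3, C9 and C2. In both reactions, the right-hand side has two bonds that the left-hand side has not: C3-C9 joins the two methylene ends, and O5-C2 joins the nitrone oxygen to the alkene carbon that bears the formyl group. C3-N4 drops to a single bond, and C9-C2 drops to a single bond. The formal charges on N4 and O5 are gone. The changed group stands directly on N4 on both sides, on an atom whose bond to C3 changes: on the left-hand side N4 belongs to the double bond C3-N4, and on the right-hand side it is a ring atom bonded to C3 and O5.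

Either member's reaction energy is a difference between the separate, relaxed molecules of the two sides: right-hand side less left-hand side; gas phase and electronic energy are common to the four reaction energies; lower means more negative or less positive, and a lower member is named only where the two differ by more than 1.0 kcal/mol; the four numbers rest on the structures optimised at B3LYP-D3(BJ)/def2-SVP. The phenyl member's reaction energy at M06-2X/def2-TZVP amounts to -36.3 kcal/mol, the tert-butyl member's to -32.1 kcal/mol; the two differ by 4.2 kcal/mol, with the phenyl member the lower. Taken at ωB97M-V/def2-TZVP, the reaction energy is -37.3 kcal/mol in the phenyl member's case and -33.7 kcal/mol in the tert-butyl member's: a difference of 3.6 kcal/mol, and the phenyl member lies lower. Subtracting the phenyl member's reaction energy from the tert-butyl member's gives the energy of a formal exchange: the tert-butyl member's reaction forwards, the phenyl member's backwards. As the level changes, the phenyl member's reaction energy shifts by -1.0 kcal/mol, the tert-butyl member's by -1.6 kcal/mol; the difference was +4.2 kcal/mol and becomes +3.6 kcal/mol: a change of 0.6 kcal/mol. In this class, where 534 pairs of 643 reactions are counted, the median sizes are 1.7 kcal/mol for the shift of a reaction energy and 0.3 kcal/mol for the change of a difference; in eight pairs out of ten the change stays at 0.6 kcal/mol or less; for the 381 pairs that can be ranked at M06-2X/def2-TZVP, the ranking at ωB97M-V/def2-TZVP is the same in 357, reversed in none and too close to call in 24; the pairs counted for the class include this pair. On a further pair from this class, take the difference at ωB97M-V/def2-TZVP to be its value at M06-2X/def2-TZVP: within 0.6 kcal/mol of that value eight times out of ten; the lower member stays the lower in 357 of 381 pairs that can be ranked; a difference changes by 0.3 kcal/mol in the median, a reaction energy on its own shifts by 1.7 kcal/mol: at least twice as much; whether either level is right in itself, these counts do not say. Carried over unchanged, this pair's difference would be off by 0.6 kcal/mol, within the 0.6 kcal/mol allowed; and the phenyl member keeps the lower reaction energy from M06-2X/def2-TZVP to ωB97M-V/def2-TZVP.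

How often such an estimate holds was counted on some computed cases of the class; for further cases it may hold less often.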